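What happens when these two molecules meet, and how high is the barrier to it?

Start with what stands on the reacting atoms in `[CH:8]#[N+:3][CH2-:1].C[C:7](C)=[CH2:2]>>C[C:7]1(C)[CH:8]=[N:3][CH2:1][CH2:2]1`. One partner, `[CH:8]#[N+:3][CH2-:1]`, is a chain of three heavy atoms. C8 at one end carries a single hydrogen and no other group, and a triple bond joins it to N3. N3 bears no hydrogen and a formal positive charge, and a single bond joins it to C1, a methylene end with a formal negative charge. The chain has no substituent beyond these hydrogens. The other partner, `[CH2:2]=[C:7](C)C`, is an alkene with two different ends: C7 carries two methyl groups, and C2 is a methylene end with two hydrogens.

Now set the two sides of the reaction next to each other. In the product, `C[C:7]1(C)[CH:8]=[N:3][CH2:1][CH2:2]1`, the atoms C7, C8, N3, C1 and C2 make up a five-membered ring. Two bonds form in this step. C8-C7 forms between the carbon with the hydrogen and the carbon with the two methyl groups. C1-C2 forms between the two methylene ends. C7-C2 drops to a single bond. The triple bond of the chain appears as a double bond in the product, and the formal charges are gone: the ring is drawn neutral. Read around the ring, the drawing places C7 with its two methyl groups beside C8, which keeps its hydrogen, and the two methylene groups side by side between C7 and N3. All of this comes from the drawing alone. The height of the barrier to this change has to come from a calculation.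

Each number in a solvent rests on single points at the gas-phase geometries, in electronic energy at B3LYP-D3(BJ)/def2-SVP, and is set against the gas phase; the barrier is counted from the complex of the two partners; up to 0.5 kcal/mol counts as about the same. In the calculation, the addition of the alkene across C8 and C1 has a barrier of 12.4 kcal/mol in the gas phase. For acetonitrile, the conductor-like model raises the barrier by 1.4 kcal/mol; SMD raises it by 1.1 kcal/mol. For toluene, the conductor-like model raises the barrier by 0.8 kcal/mol; SMD raises it by 0.3 kcal/mol: the second counts as about the same as in the gas phase. In the conductor-like model the barrier comes out 0.6 kcal/mol higher in acetonitrile than in toluene. By charge is meant the IAO charge. The labelled atoms are C8, N3 and C1 of the chain and C7 and C2 of the alkene, and at them C8-C7 and C1-C2 form and C7-C2 drops to a single bond. The labelled atoms bear 0.12 e less charge, whatever its sign, at the transition state than at the reactant end of the path. Of every 100 steps computed alike whose labelled atoms bear over 0.10 e less charge, signs aside, at the transition state, acetonitrile in the conductor-like model lowers the barrier in 31, leaves it about the same in 36 and raises it in 33: this step is one of the 33 with the higher barrier; in SMD acetonitrile raises this step's barrier.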